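I start with what is drawn. The four esters are `C[C:1](=[O:6])[O:3][CH2:2][CH2:9]c1ncco1`, `C[C:1](=[O:6])[O:3][CH2:2][CH2:9]c1ccc(C#N)cc1`, `C[C:1](=[O:6])[O:3][CH2:2][CH2:9]C[Si](C)(C)C` and `C[C:1](=[O:6])[O:3][CH2:2][CH2:9]C(=O)N(C)C`. I read each one from the acetyl end. The carbonyl carbon C1 bears the carbonyl oxygen O6 and the ester oxygen O3. O3 is bonded to the methylene carbon C2. C2 is bonded to C9. C9 bears the hydrogen H9 and the group that varies. All four carry these carbon and oxygen labels. The varying group stands on C9, next to C2.

Now what happens. I write it out for the oxazol-2-yl member: `C[C:1](=[O:6])[O:3][CH2:2][CH2:9]c1ncco1>>C[C:1]([OH:6])=[O:3].c1coc([CH:9]=[CH2:2])n1`. H9 leaves C9 and lands on O6. H9-O6 forms. H9-C9 breaks. C2-O3 breaks. That makes one bond formed and two broken. C9-C2 rises to a double bond. O3-C1 rises to a double bond. C1-O6 drops to a single bond. The products here are acetic acid, `C[C:1](=[O:3])[OH:6]`, and the alkene `[CH2:2]=[CH:9]c1ncco1`. At the transition state of every member the reacting atoms form a ring of six atoms. I count them around: C1, O6, H9, C9, C2, O3.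

Now the differences. I sort the groups by the atom bonded to C9. In the oxazol-2-yl member that atom is a ring carbon lying between the ring oxygen and the ring nitrogen. In the 4-cyanophenyl member it is a carbon of a benzene ring, with the cyano group at the para position. In the dimethylcarbamoyl member it is a carbonyl carbon that also bears the dimethylamino nitrogen. In the (trimethylsilyl)methyl member it is a saturated methylene carbon, and the silicon is bonded to that methylene. That gives two ring members, one carbonyl member and one member with a saturated carbon on C9.

Next, the blind forecast from these drawings. The forecaster reasoned that the group on C9 would matter through its hold on negative charge and on the nascent double bond at that carbon. The forecaster expected that the dimethylcarbamoyl member would have the lowest barrier, because its carbonyl should acidify H9 and conjugate with the forming double bond. The forecaster judged that the 4-cyanophenyl member would come next, because the para cyano group should enhance conjugation through the ring. The forecaster thought that the oxazol-2-yl member would stand just above that, because its ring oxygen should moderate the acceptor strength of the ring. The forecaster expected that the (trimethylsilyl)methyl member would have the highest barrier, because its silicon could not conjugate with the forming double bond.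

Time for energies. Unless something else is named, an energy here is an electronic energy at ωB97M-V/def2-TZVP on geometries from B3LYP-D3(BJ)/def2-SVP in the gas phase, and a barrier is counted from the reactant at its lowest located minimum. I carry that convention from here on.

The blind forecast that the barriers would rise in the order the dimethylcarbamoyl member, the 4-cyanophenyl member, the oxazol-2-yl member and the (trimethylsilyl)methyl member does not hold: in rising order of the barrier in electronic energy above the reactant at its lowest located minimum at ωB97M-V/def2-TZVP//B3LYP-D3(BJ)/def2-SVP in the gas phase: the dimethylcarbamoyl member, 45.0 kcal/mol; the oxazol-2-yl member, 46.5 kcal/mol; the 4-cyanophenyl member, 48.0 kcal/mol; the (trimethylsilyl)methyl member, 52.5 kcal/mol. Across the four, the calculation spans a range of 7.5 kcal/mol between the lowest and the highest value of the barrier in electronic energy above the reactant at its lowest located minimum at ωB97M-V/def2-TZVP//B3LYP-D3(BJ)/def2-SVP in the gas phase in the series.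

What else changes from member to member? I try the cost of the whole elimination. In rising order of the reaction energy in electronic energy between the separate, relaxed molecules of the two sides at ωB97M-V/def2-TZVP//B3LYP-D3(BJ)/def2-SVP in the gas phase: the (trimethylsilyl)methyl member, 15.5 kcal/mol, and the oxazol-2-yl member, 16.1 kcal/mol, and the 4-cyanophenyl member, 16.3 kcal/mol, about the same; the dimethylcarbamoyl member, 18.9 kcal/mol.

Next I go inside the transition state. I want to know how far each bond has travelled. By bond order is meant the Wiberg bond order in the IAO basis, at B3LYP-D3(BJ)/def2-SVP. The transition state is central in all four members.

H9-O6 comes up for me now. In rising order of the share of its change in bond order that H9-O6 has made at the transition state: the (trimethylsilyl)methyl member, 45%; the 4-cyanophenyl member, 57%, and the dimethylcarbamoyl member, 59%, and the oxazol-2-yl member, 59%, about the same. Now the breaking bond H9-C9. In rising order of the share of its change in bond order that H9-C9 has made at the transition state: the (trimethylsilyl)methyl member, 52%; the 4-cyanophenyl member, 62%, and the dimethylcarbamoyl member, 64%, and the oxazol-2-yl member, 64%, about the same. And then the other breaking bond, C2-O3. In rising order of the share of its change in bond order that C2-O3 has made at the transition state: the dimethylcarbamoyl member, 43%, and the oxazol-2-yl member, 43%, and the 4-cyanophenyl member, 45%, about the same; the (trimethylsilyl)methyl member, 59%.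

I take the mean over those three bonds, two members at a time. The three forming and breaking bonds have made 55% of their change in bond order on average at the transition state of the oxazol-2-yl member, and the three forming and breaking bonds have made 55% of their change in bond order on average at the transition state of the dimethylcarbamoyl member. The three forming and breaking bonds have made 54% of their change in bond order on average at the transition state of the 4-cyanophenyl member, and the three forming and breaking bonds have made 52% of their change in bond order on average at the transition state of the (trimethylsilyl)methyl member.

I compare bonds inside one transition state now. At the transition state of the oxazol-2-yl member, H9-O6 is further along than C2-O3, and H9-C9 is further along than C2-O3 at the transition state of the oxazol-2-yl member. I move to the cyano ring. At the transition state of the 4-cyanophenyl member, C2-O3 is less advanced than H9-C9. The carbonyl member comes next. At the transition state of the dimethylcarbamoyl member, C2-O3 is less advanced than H9-O6, and H9-C9 is further along than C2-O3 at the transition state of the dimethylcarbamoyl member.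

One number remains for each member: how evenly do the bonds change? The calculation yields a synchronicity of 0.89 at the transition state of the oxazol-2-yl member and a synchronicity of 0.89 at the transition state of the dimethylcarbamoyl member. Beside those I set a synchronicity of 0.91 at the transition state of the 4-cyanophenyl member and a synchronicity of 0.93 at the transition state of the (trimethylsilyl)methyl member.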